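The forecaster could see the structures, the bonds that change, the level and the medium. It could see no number of the calculation. I start where it started, with the drawing: `CC(C)/[CH:9]=[N+:4](\C)[CH2-:5].C[C:2]#[C:1]Br>>CC(C)[C@H:9]1[N:4](C)[CH2:5][C:2](C)=[C:1]1Br`. As drawn, from left to right, this step is a 1,3-dipolar cycloaddition of an azomethine ylide to an alkyne. Partner A is `[CH2-:5]/[N+:4](C)=[CH:9]/C(C)C`, which bears N4, C5 and C9, and partner B is `C[C:2]#[C:1]Br`, which bears C1 and C2.

I read the labels. N4 carries the formal positive charge and a methyl group. C5 is a methylene end with the formal negative charge. C9 bears the isopropyl group. In partner B, C1 bears the bromine and C2 bears a methyl group. C9-C1 forms. C5-C2 forms. The product ring has five atoms: N4, C5, C2, C1 and C9.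

Now I follow the forecaster. The forecaster reasoned that the dipole would be very reactive, with a high occupied orbital and a small frontier gap. It reasoned that the barrier should therefore be low. The forecaster reasoned that C5 should hold the negative charge. It expected C5-C2 to be the shorter forming bond. The forecaster reasoned that the isopropyl group on C9 and the bromine on C1 would weaken the overlap at C9-C1. It expected that bond to stay the longer one. The forecaster thought the two new sigma bonds would make the step exothermic. It concluded that the transition state should be early, with long forming bonds.

Now the calculation. I go straight to the saddle point. The optimised structure has a single imaginary frequency of 175i cm-1. The path has a single stage.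

I take the new bonds one at a time. The calculation places C9-C1 at 2.73 Å at the transition state. The forecast of 2.42 Å for C9-C1 came out 0.31 Å too short. For the other new bond, the structure shows C5-C2 at 2.68 Å. The forecast of 2.22 Å for C5-C2 came out 0.46 Å too short. I want the far end of the path for scale. The ring closes with C9-C1 at 1.54 Å at the product end of the path and C5-C2 at 1.52 Å.

I need a measure of progress next. Bond orders are Wiberg bond orders in the IAO basis and charges are IAO charges, at B3LYP-D3(BJ)/def2-SVP. At the saddle point I read a bond order of 0.13 for C9-C1 at the transition state and a bond order of 0.13 for C5-C2. The bonds inside the partners stand beside them, with a bond order of 1.37 for C9-N4, a bond order of 1.35 for C5-N4 and a bond order of 2.63 for C1-C2. For the pair, the two forming bonds have made 13% of their change in bond order on average. The blind forecast that the transition state would be early holds: the saddle point is early.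

The shape is done. Energy comes next. The level is ωB97M-V/def2-TZVP//B3LYP-D3(BJ)/def2-SVP in the gas phase, the energies are given in enthalpy and a barrier is counted from the separated molecules, unless something else is named. I begin with the frontier orbitals. Partner A has the HOMO of partner A at -4.0 eV at B3LYP-D3(BJ)/def2-SVP and the LUMO of partner A at -0.1 eV at B3LYP-D3(BJ)/def2-SVP. Partner B has the HOMO of partner B at -6.9 eV at B3LYP-D3(BJ)/def2-SVP and the LUMO of partner B at 0.3 eV at B3LYP-D3(BJ)/def2-SVP. The gap from the HOMO of partner A to the LUMO of partner B at B3LYP-D3(BJ)/def2-SVP, 4.3 eV, is smaller than the gap from the HOMO of partner B to the LUMO of partner A at B3LYP-D3(BJ)/def2-SVP, 6.9 eV.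

What about charge at the saddle point? Partner A has given up 0.13 e of charge at the transition state, and partner B has taken up 0.13 e of charge at the transition state.

Then the cost of reaching that geometry. The electronic distortion energy of partner A at B3LYP-D3(BJ)/def2-SVP in the gas phase, 2.7 kcal/mol, is smaller than that of partner B, 6.6 kcal/mol. Opposite it stands an electronic interaction energy of -12.2 kcal/mol between the two distorted partners at the transition state at B3LYP-D3(BJ)/def2-SVP in the gas phase.

I look at the whole step next. Across it comes a reaction energy of -96.5 kcal/mol between the separate, relaxed molecules of the two sides, in enthalpy at ωB97M-V/def2-TZVP//B3LYP-D3(BJ)/def2-SVP in the gas phase.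

One question remains: how high is the saddle point? I count it two ways. The first count is a barrier that comes to 4.1 kcal/mol above the complex of the two partners, in enthalpy at ωB97M-V/def2-TZVP//B3LYP-D3(BJ)/def2-SVP in the gas phase. The second count is a barrier that comes to 0.6 kcal/mol above the separated molecules, in enthalpy at ωB97M-V/def2-TZVP//B3LYP-D3(BJ)/def2-SVP in the gas phase. The blind forecast of 10.0 kcal/mol for the barrier in enthalpy above the separated molecules at ωB97M-V/def2-TZVP//B3LYP-D3(BJ)/def2-SVP in the gas phase came out 9.4 kcal/mol too high.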